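`O=C1CC[N+:6](=[CH2:4])[N-:1]1.C/[CH:3]=[CH:5]\CC#N>>C[C@@H:3]1[N:1]2C(=O)CC[N:6]2[CH2:4][C@@H:5]1CC#N`

`O=C1CC[N+:6](=[CH2:4])[N-:1]1.C/[CH:3]=[CH:5]\OC(F)(F)F>>C[C@@H:3]1[N:1]2C(=O)CC[N:6]2[CH2:4][C@@H:5]1OC(F)(F)F`

Read from left to right, both reactions drawn here are of one class: each is a 1,3-dipolar cycloaddition of an azomethine imine to an alkene.

Both the cyanomethyl member and the trifluoromethoxy member start from the same azomethine imine, and the same bonds are made in each. That molecule is a five-membered ring holding two adjacent nitrogens, two methylene carbons and a carbonyl carbon. N1 sits next to the carbonyl and carries the negative charge; N6 carries the positive charge and a double bond out of the ring to the methylene carbon C4. The partner is an open-chain alkene with a methyl group on C3 and the varied group on C5.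

Two bonds form: C4-C5 and N1-C3. C4-N6 drops to a single bond, and so does C5-C3.

The one change between the two members is the group on C5. In the cyanomethyl member, C5 bears a methylene carbon carrying a cyano group; in the trifluoromethoxy member, it bears an oxygen carrying a trifluoromethyl group. In both, the group sits directly on an atom that gains a bond.

Each product is a neutral bicyclic compound: two five-membered rings sharing the nitrogen-nitrogen bond. The carbonyl stays in the original ring. In the new ring, C3 with its methyl group is bonded to N1, C4 is a methylene bonded to N6, and C5 with the varied group lies between C3 and C4.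

The energies at both levels rest on the geometries optimised at B3LYP-D3(BJ)/def2-SVP; a barrier means, for both members, the height above the separated molecules; electronic energy and the gas phase apply to every barrier here; at 1.0 kcal/mol or less a gap counts as too close to call.

For the cyanomethyl member the barrier at B3LYP-D3(BJ)/def2-SVP is 2.4 kcal/mol, for the trifluoromethoxy member it is 5.3 kcal/mol: the cyanomethyl member has the lower barrier, by 2.9 kcal/mol.

At ωB97M-V/def2-TZVP, the cyanomethyl member has a barrier of 7.2 kcal/mol and the trifluoromethoxy member one of 10.2 kcal/mol; the cyanomethyl member's is the lower by 3.0 kcal/mol.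

Between B3LYP-D3(BJ)/def2-SVP and ωB97M-V/def2-TZVP the two barriers move by +4.8 kcal/mol (the cyanomethyl member) and +4.9 kcal/mol (the trifluoromethoxy member); with its sign, as the trifluoromethoxy member's barrier less the cyanomethyl member's, the gap reads +2.9 kcal/mol and then +3.0 kcal/mol: a move of 0.1 kcal/mol.

Across 105 counted pairs of 134 reactions in this class, the median size of a barrier's move is 5.4 kcal/mol, that of a gap's move 0.4 kcal/mol; 0.9 kcal/mol or less is the move of eight gaps in ten; taken over the 79 pairs whose gap is called at B3LYP-D3(BJ)/def2-SVP: the same order at ωB97M-V/def2-TZVP in 70, the other order in 1, too close to call in 8; this pair is among those counted.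

As for a further pair of this class, carry the gap over from B3LYP-D3(BJ)/def2-SVP to ωB97M-V/def2-TZVP unchanged and allow 0.9 kcal/mol, which covers eight cases of ten; against a gap's 0.4 kcal/mol, a barrier's own median move is 5.4 kcal/mol: twice as much or more; none of these numbers says how accurate either level is.

For this pair the gap's move is 0.1 kcal/mol: within the 0.9 kcal/mol that covers eight cases of ten; and the order stands: the lower barrier is the cyanomethyl member's at B3LYP-D3(BJ)/def2-SVP and at ωB97M-V/def2-TZVP.

How often such an estimate holds was counted on some computed cases of the class; for further cases it may hold less often.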